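Bonds to make and break in `[CH2:7]=[NH+:8][CH2-:1].C[C:3](C)=[CH:6]C1CC1>>C[C:3]1(C)[CH2:7][NH:8][CH2:1][C@@H:6]1C1CC1`: C7-C3 and C1-C6 are the two that form, and no bond breaks as drawn. The step drawn here, read from left to right, is a 1,3-dipolar cycloaddition of an azomethine ylide to an alkene. The ylide on the left is a chain of three heavy atoms. C7 is a methylene end joined to N8 by a double bond, N8 carries a hydrogen and the positive charge, and C1 is a methylene end with the negative charge, joined to N8 by a single bond. The alkene on the right has its double bond between C3 and C6. C3 bears two methyl groups, and C6 bears a hydrogen and a cyclopropyl group. C7-N8 drops to a single bond, and C3-C6 drops to a single bond as well. At the saddle point the reacting atoms form a ring of five atoms, and the arrangement is endo, with the cyclopropyl group as the reference group on the alkene. New in the product is a five-membered ring of C3, C7, N8, C1 and C6, a pyrrolidine with no formal charge. N8 is now a neutral amine nitrogen, C3 is a quaternary carbon, and C6 is a stereocentre with a defined configuration as drawn. The two barriers told here count from the separated molecules; in this class two molecules meet at the saddle point; all at B3LYP-D3(BJ)/def2-SVP, geometries and harmonic frequencies too, as ideal gases at 298.15 K and 1 atm each. To the electronic barrier are added the changes in zero-point energy and thermal enthalpy and the entropy term, which is minus the temperature times the change in entropy. A correction of +13.8 kcal/mol leads from this step's barrier of 2.2 kcal/mol in electronic energy to 16.0 kcal/mol in free energy. +12.9 kcal/mol is the entropy term by itself: where two molecules moved and turned freely, one unit does so at the saddle point, and the rest has become vibration. 170 steps of the class are counted: their median correction is +14.3 kcal/mol, and four of five run from +13.3 kcal/mol to +15.2 kcal/mol; this step's correction lies inside that range. With 14.3 kcal/mol added, the electronic barrier met the barrier in free energy within 1.0 kcal/mol in at least four of five counted steps; the same serves for a further step of the class. On this step the rule predicts 16.5 kcal/mol, the calculation finds 16.0 kcal/mol, 0.5 kcal/mol away, inside the margin.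

How often such an estimate holds was counted on some computed cases of the class; for further cases it may hold less often.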